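`O=C(C(F)(F)F)[C:2]#[N+:1][S-:6].C1C[C:3](=[O:7])C1`

Two bonds have to be made in this step, C2-O7 and S6-C3, as you can read from the drawn reaction: `O=C(C(F)(F)F)[C:2]#[N+:1][S-:6].C1C[C:3](=[O:7])C1>>O=C(C(F)(F)F)[C:2]1=[N:1][S:6][C:3]2(CCC2)[O:7]1`. Nothing has to be broken outright, but count what else changes between the two sides. C2-N1 is drawn as a triple bond on the left and as a double bond on the right. O7-C3 is drawn double on the left and drops to a single bond on the right.

Now take the molecules in turn. In `O=C([C:2]#[N+:1][S-:6])C(F)(F)F` a chain runs from S6 through N1 to C2. N1 carries the formal plus charge and S6 the formal minus charge. C2 bears a carbonyl group, and that carbonyl group bears a trifluoromethyl group. In `[O:7]=[C:3]1CCC1` you have a four-membered ring, and C3 is the ring carbon that holds O7. So the two ends of the chain, C2 and S6, meet the two atoms of the carbonyl group, O7 and C3, and a ring closes through C2, N1, S6, C3 and O7. The formal charges of N1 and S6 are gone on the right. The product `O=C([C:2]1=[N:1][S:6][C:3]2(CCC2)[O:7]1)C(F)(F)F` holds a five-membered ring that shares one carbon with the four-membered ring. That shared carbon is C3.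

The step drawn here, read from left to right, is a 1,3-dipolar cycloaddition of a nitrile sulfide to a carbonyl group.

Now to the calculation, and two conventions for everything from here on. Unless something else is named, barriers are counted from the complex of the two partners and given in electronic energy, in the gas phase, at B3LYP-D3(BJ)/def2-SVP. Also, bond orders are Wiberg bond orders in the IAO basis.

Where does the transition state lie? The transition state comes at 39% of the stretch of the path in which the bonds change. Look at C2-O7 and S6-C3 at that point: once 39% of the stretch of the path in which the bonds change lies behind, the electronic energy at B3LYP-D3(BJ)/def2-SVP in the gas phase has come to 16.3 kcal/mol above the complex of the two partners; C2-O7 measures 1.86 Å (bond order 0.38), S6-C3 measures 2.74 Å (0.26).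

How high is the barrier? You get a barrier that comes to 16.3 kcal/mol above the complex of the two partners, in electronic energy at B3LYP-D3(BJ)/def2-SVP in the gas phase. Beside it stands a barrier that comes to 16.8 kcal/mol above the complex of the two partners, in electronic energy at ωB97M-V/def2-TZVP//B3LYP-D3(BJ)/def2-SVP in the gas phase.

And how far have the two forming bonds changed at the transition state? At the transition state the two forming bonds stand, on average, at 32% of their change in bond order; under 40% counts as early and over 60% as late, so it is early; the per cent of the stretch measures something else, the place on the way. The path has a single stage.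

Keep O7 in view now: on the right of the drawing it is bonded to both C2 and C3. Go on along the path and read C2-O7 and S6-C3 once again: once 74% of the stretch of the path in which the bonds change lies behind, the electronic energy at B3LYP-D3(BJ)/def2-SVP in the gas phase has come to 0.1 kcal/mol above the complex of the two partners; C2-O7 measures 1.43 Å (bond order 0.91), S6-C3 measures 2.39 Å (0.66).

From the point at 74% of that stretch the energy has 20.0 kcal/mol yet to fall to the minimum at the product end of the path. The calculation gives a -19.9 kcal/mol reaction energy between the minima at the two ends of the path, in electronic energy at B3LYP-D3(BJ)/def2-SVP in the gas phase. B3LYP-D3(BJ)/def2-SVP puts this step's reaction energy too high: on the same geometries ωB97M-V/def2-TZVP gives -31.5 kcal/mol.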